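`CCC(C)(C)[C:7]#[CH:3].C[BH:8]C>>CCC(C)(C)/[CH:7]=[CH:3]/[B:8](C)C`

`COC(C)(C)[C:7]#[CH:3].C[BH:8]C>>COC(C)(C)/[CH:7]=[CH:3]/[B:8](C)C`

The pair shown is made of two reactions of a single class: from left to right as drawn, a hydroboration of an alkyne by a free monomeric borane, boron and hydrogen adding to one side over four centres each time.

Both reactions share the borane on the left-hand side: boron B8 carries two methyl groups and the hydrogen H8. Both alkynes also end alike, with a terminal carbon C3 joined by a triple bond to C7, and C7 is attached to a carbon bearing two methyl groups. The left-hand side of the ethyl member holds this borane and `[CH:3]#[C:7]C(C)(C)CC`; that of the methoxy member holds the borane and `[CH:3]#[C:7]C(C)(C)OC`. The right-hand side of each is one molecule: `CCC(C)(C)/[CH:7]=[CH:3]/[B:8](C)C` for the ethyl member, `COC(C)(C)/[CH:7]=[CH:3]/[B:8](C)C` for the methoxy member. In both, the right-hand side has two bonds that the left-hand side lacks, the new bonds C3-B8 and C7-H8. B8-H8 is lost, and C3-C7, a triple bond on the left, is drawn as a double bond on the right. The one group changed stands on the carbon next to C7: an ethyl group in the ethyl member, a methoxy group, attached through its oxygen, in the methoxy member. It stands there on both sides of each reaction, on no reacting atom and next to none: its attaching atom lies two bonds from C7.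

Reaction energies are ranked with their signs, the more negative being the lower, and not ranked at 1.0 kcal/mol or less apart; the reaction energies compared are electronic ones, from the single level B3LYP-D3(BJ)/def2-SVP; in the solvent model no structure is relaxed again: reactants and products stand as optimised in the gas phase; either member's reaction energy is a difference between the separate, relaxed molecules of the two sides: right-hand side less left-hand side.

For the reaction energy in the gas phase the calculation returns -53.9 kcal/mol for the ethyl member and -55.2 kcal/mol for the methoxy member: the methoxy member is lower in reaction energy by 1.3 kcal/mol.

The ethyl member's reaction energy in a conductor-like polarizable continuum model of acetonitrile amounts to -51.8 kcal/mol, the methoxy member's to -53.3 kcal/mol; the difference comes to 1.5 kcal/mol, and the lower value belongs to the methoxy member.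

Run the methoxy member's reaction forwards and the ethyl member's backwards, on paper: the energy of that exchange is the methoxy member's reaction energy less the ethyl member's.

Putting the conductor-like model of acetonitrile in place of the gas phase shifts the ethyl member's reaction energy by +2.1 kcal/mol and the methoxy member's by +1.9 kcal/mol; the difference was -1.3 kcal/mol and becomes -1.5 kcal/mol: a change of 0.2 kcal/mol.

In this class, where 75 pairs of 50 reactions are counted, a pair's difference changes by a median of 0.2 kcal/mol, against 2.0 kcal/mol for a reaction energy alone, both as sizes; in eight pairs out of ten the change is 0.5 kcal/mol or less; 50 pairs can be ranked in the gas phase, and in the conductor-like model of acetonitrile the ranking is unchanged in 48, reversed in none and lost, as too close, in 2; that count includes this pair.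

On a further pair from this class, take the difference in the conductor-like model of acetonitrile to be its value in the gas phase: within 0.5 kcal/mol of that value eight times out of ten; the ranking is kept in 48 of 50 ranked pairs; the 0.2 kcal/mol of a difference compares with 2.0 kcal/mol for a reaction energy on its own: at least double; whether the continuum model is right in itself, these counts do not say.

In this pair the difference changes by 0.2 kcal/mol, within the rule's 0.5 kcal/mol; in the gas phase as in the conductor-like model of acetonitrile, the lower reaction energy belongs to the methoxy member.

How often such an estimate holds was counted on some computed cases of the class; for further cases it may hold less often.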